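`O=[N+]([O-])c1ccc([CH2:3]/[CH:8]=[CH:2]\[CH:5]=[CH:9]/[CH:4]=[CH2:6])cc1>>O=[N+]([O-])c1ccc(/[CH:3]=[CH:8]/[CH:2]=[CH:5]\[CH:9]=[CH:4]/[CH3:6])cc1`

`NC(=O)[CH2:3]/[CH:8]=[CH:2]\[CH:5]=[CH:9]/[CH:4]=[CH2:6]>>NC(=O)/[CH:3]=[CH:8]/[CH:2]=[CH:5]\[CH:9]=[CH:4]/[CH3:6]`

Taken from left to right as drawn, the one reaction is a [1,7]-sigmatropic hydrogen shift and so is the other.

The single change between the two reactions is the group on C3: the 4-nitrophenyl member has a 4-nitrophenyl ring there, the carbamoyl member a carbamoyl group. On the left-hand side of each reaction stands an open chain of seven carbons, in the sequence C3, C8, C2, C5, C9, C4, C6. C3 is a saturated carbon that bears H3, one further hydrogen and the group; double bonds join C8 to C2, C5 to C9 and C4 to C6, and C6 is a methylene end. On the right-hand side stands the same chain with the former H3 on C6, which is now a methyl end. The H3-C6 bond forms and the H3-C3 bond breaks. C3-C8, C2-C5 and C9-C4 each rise to a double bond. C8-C2, C5-C9 and C4-C6 each drop to a single bond. The changed group sits on C3 on both sides, and C3 is an atom whose bonds change. In the 4-nitrophenyl member a ring carbon is bonded to C3, and the nitro group stands at the ring position opposite that carbon. In the carbamoyl member the carbonyl carbon is bonded to C3, and it carries the oxygen and the amino group.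

Lower means further towards the negative; at 1.0 kcal/mol or less apart, two reaction energies are too close to call; a reaction energy is, for both members, the difference between the reactant and the product, each at its lowest located minimum, left-hand side subtracted from right-hand side; reactants and products keep their gas-phase structures, and the solvent model is applied to these in a single-point calculation; the four reaction energies are electronic energies, computed at B3LYP-D3(BJ)/def2-SVP.

For the reaction energy in the gas phase the calculation returns -8.1 kcal/mol for the 4-nitrophenyl member and -5.1 kcal/mol for the carbamoyl member: a difference of 3.0 kcal/mol, and the 4-nitrophenyl member lies lower.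

The reaction energies in a conductor-like polarizable continuum model of toluene are -8.3 kcal/mol (the 4-nitrophenyl member) and -5.6 kcal/mol (the carbamoyl member); the 4-nitrophenyl member's reaction energy is the lower of the two, by 2.7 kcal/mol.

The difference, the carbamoyl member's reaction energy less the 4-nitrophenyl member's, is what a formal exchange would cost or give: the carbamoyl member's reaction forwards together with the 4-nitrophenyl member's backwards.

The step from the gas phase to the conductor-like model of toluene changes the reaction energy of the 4-nitrophenyl member by -0.2 kcal/mol and that of the carbamoyl member by -0.5 kcal/mol: the difference goes from +3.0 kcal/mol to +2.7 kcal/mol, a change of 0.3 kcal/mol.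

Within the class (140 counted pairs from 63 reactions), this change of medium shifts a reaction energy by 0.1 kcal/mol and the difference within a pair by 0.1 kcal/mol, median sizes; in eight pairs out of ten the difference changes by at most 0.3 kcal/mol; ranking is possible in the gas phase for 90 pairs: in the conductor-like model of toluene the ranking comes out the same in 88, opposite in none, too close to call in 2; this pair was itself counted.

Looking ahead to the next pair of this class, the difference in the gas phase is kept as the estimate in the conductor-like model of toluene, with 0.3 kcal/mol either way covering eight cases out of ten; of the 90 ranked pairs the ranking survives in 88; single reaction energies are shifted no more than differences in this class: 0.1 kcal/mol against 0.1 kcal/mol in the median; agreement between the two settings is counted; the accuracy of the continuum model is a separate matter.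

For this pair the rule is off by 0.3 kcal/mol, a miss within the 0.3 kcal/mol that covers eight pairs in ten; and the 4-nitrophenyl member keeps the lower reaction energy from the gas phase to the conductor-like model of toluene.

How often such an estimate holds was counted on some computed cases of the class; for further cases it may hold less often.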